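`O=c1o[c:3](-c2ccccc2)[cH:4][cH:5][cH:2]1.Cl[C:7]#[CH:1]>>O=C1O[C@@:3]2(c3ccccc3)[CH:4]=[CH:5][C@@H:2]1[CH:1]=[C:7]2Cl`

`O=c1o[c:3](-c2ccccc2)[cH:4][cH:5][cH:2]1.C[C:7]#[CH:1]>>C[C:7]1=[CH:1][C@H:2]2C(=O)O[C@:3]1(c1ccccc1)[CH:4]=[CH:5]2`

The pair shown is made of two reactions of a single class: from left to right as drawn, a Diels-Alder reaction of a 2-pyrone with an alkyne each time.

The single change between the two structures is the group on C7: the chloro member carries a chlorine atom there, the methyl member a methyl group. On the left-hand side of each reaction stand two separate molecules: the same pyrone, with a phenyl group on C3, and an alkyne, with C1 as its hydrogen-bearing end and C7 as the end that holds the varied group. On the right-hand side of each stands one bridged bicyclic molecule with C2 and C3 as its bridgehead atoms. The carbonyl group and the ring oxygen form one bridge between them, and the two alkyne carbons form another.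

Two bonds form in both members: C2-C1 and C3-C7 are new bonds, and they join the alkyne to the pyrone ring. None of the bonds drawn on the left-hand side is gone. C1-C7 is a triple bond on the left-hand side and a double bond on the right-hand side. C2-C5 drops to a single bond, C4-C3 drops to a single bond, and C5-C4 rises to a double bond.

The varied group sits on an atom whose bonds change. On the left-hand side, C7 is an end of the triple bond. On the right-hand side, C7 is a ring atom bearing the new bond to C3.

The reaction energies compared are electronic ones, from the single level B3LYP-D3(BJ)/def2-SVP; the four numbers rest on the structures optimised in the gas phase; either member's reaction energy is a difference between the separate, relaxed molecules of the two sides: right-hand side less left-hand side; reaction energies are ranked with their signs, the more negative being the lower, and not ranked at 1.0 kcal/mol or less apart.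

For the reaction energy in the gas phase the calculation returns -37.3 kcal/mol for the chloro member and -30.6 kcal/mol for the methyl member; the two differ by 6.7 kcal/mol, with the chloro member the lower.

In a conductor-like polarizable continuum model of toluene the reaction energy of the chloro member is -36.4 kcal/mol and that of the methyl member -29.1 kcal/mol: the chloro member is lower in reaction energy by 7.3 kcal/mol.

On paper, the methyl member's reaction forwards and the chloro member's backwards add up to an exchange, whose energy is the methyl member's reaction energy less the chloro member's.

The chloro member's reaction energy shifts by +0.9 kcal/mol between the gas phase and the conductor-like model of toluene; the methyl member's shifts by +1.5 kcal/mol; the difference between the two changes by 0.6 kcal/mol, from +6.7 kcal/mol to +7.3 kcal/mol.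

From 315 reactions of this class 533 pairs were formed and counted: a reaction energy shifts by 1.1 kcal/mol in the median, a difference by 0.3 kcal/mol (sizes only); eight in ten differences change by 0.5 kcal/mol at most; for the 414 pairs that can be ranked in the gas phase, the ranking in the conductor-like model of toluene is the same in 395, reversed in none and too close to call in 19; that count includes this pair.

For one more pair from the class, estimate the difference in the conductor-like model of toluene by the one in the gas phase; eight times out of ten the two lie within 0.5 kcal/mol; of the 414 ranked pairs the ranking survives in 395; for a single reaction energy the median shift is 1.1 kcal/mol, two times the difference's 0.3 kcal/mol or more; whether the continuum model is right in itself, these counts do not say.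

For this pair the rule is off by 0.6 kcal/mol, a miss outside the 0.5 kcal/mol that covers eight pairs in ten; the ranking is the same both times: the chloro member lies lower in the gas phase and in the conductor-like model of toluene.

How often such an estimate holds was counted on some computed cases of the class; for further cases it may hold less often.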